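On seeing `CC[C:5]12O[N:3]1[C:1](O)=[CH:9]2` beside `CC[c:5]1o[n:3][c:1](O)[cH:9]1`, the forecaster thought at once of a small bicycle waiting to unfold. As drawn, the reactant has a three-membered ring of C5, N3 and an oxygen atom. That ring shares its C5-N3 edge with a four-membered ring, which also contains C9 and the hydroxyl-bearing C1. In the product the same five ring atoms make up one five-membered ring, with the ethyl group still on C5. The only bond that breaks is C5-N3, and no new bond forms.

The forecaster reasoned that opening both small rings at once into a stabilised planar heterocycle should release a great deal of energy. With so steep a descent ahead, the saddle point was expected to lie close to the reactant. The forecaster argued that the shared edge would need to stretch only a short way before the system commits. It reasoned that this bond should already be weakened by the small rings and by the neighbouring nitrogen-oxygen bond, so that the climb should cost about what a simple small-ring opening costs. The hydroxyl group on C1 was thought to ease the step a little, and the ethyl group was expected to do little beyond steadying whatever character develops at C5.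

The geometry comes before any energy. The optimised reactant has C5-N3 at 1.45 Å at the reactant end of the path, and the saddle point, characterised by a single imaginary frequency of 786i cm-1, has C5-N3 at 1.87 Å at the transition state. On this distance, the forecast of 1.90 Å for C5-N3 was 0.03 Å too long, which counts as a hit.

The next question is what this stretch means for the bonding of the ring. For what follows, bond orders are Wiberg bond orders in the IAO basis and charges are IAO charges, at B3LYP-D3(BJ)/def2-SVP. The calculation assigns a bond order of 0.40 for C5-N3 at the transition state. Around the ring it finds a bond order of 1.04 for C5-C9, a bond order of 1.50 for C1-C9 and a bond order of 1.12 for C1-N3. The charges at the two ends of the opening bond can be read in pairs. C5 carries a charge of 0.34 e on C5 at the reactant end of the path and a charge of 0.45 e on C5 at the transition state. N3 carries a charge of -0.19 e on N3 at the reactant end of the path and a charge of -0.35 e on N3 at the transition state. As to the course of the opening, the path runs in one stage, and C5-N3 has made 66% of its change in bond order at the transition state. Where the saddle point stands along the path is thereby addressed: the blind forecast that the transition state would be early does not hold: the saddle point is late.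

The energies remain. Their convention is stated once: barriers are counted from the minimum at the reactant end of the path; unless something else is named they are given in electronic energy, in the gas phase, at M06-2X/def2-TZVP//B3LYP-D3(BJ)/def2-SVP. Between bicycle and five-membered ring the computation yields a reaction energy in electronic energy between the minima at the two ends of the path at M06-2X/def2-TZVP//B3LYP-D3(BJ)/def2-SVP in the gas phase that comes to -67.5 kcal/mol. Reaching the saddle point requires a barrier in electronic energy above the minimum at the reactant end of the path at M06-2X/def2-TZVP//B3LYP-D3(BJ)/def2-SVP in the gas phase that comes to 22.0 kcal/mol. The blind forecast of 14.0 kcal/mol for the barrier in electronic energy above the minimum at the reactant end of the path at M06-2X/def2-TZVP//B3LYP-D3(BJ)/def2-SVP in the gas phase was 8.0 kcal/mol too low.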